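`CC(C)(C1CCCC1)[c:6]1[n:2][s:1][c:5](=O)[o:3]1>>CC(C)(C1CCCC1)[C:6]#[N+:2][S-:1].O=[C:5]=[O:3]`

`CC(=O)C(C)(C)[c:6]1[n:2][s:1][c:5](=O)[o:3]1>>CC(=O)C(C)(C)[C:6]#[N+:2][S-:1].O=[C:5]=[O:3]`

Read from left to right, both reactions drawn here are of one class: each is a loss of carbon dioxide from a 1,3,4-oxathiazol-2-one to a nitrile sulfide.

What stays the same in the cyclopentyl member and the acetyl member is the ring and the carbon that carries it. The ring has five atoms, linked in the sequence S1, N2, C6, O3, C5 and back to S1, and C5 bears a carbonyl oxygen outside the ring. Ring atom C6 is bonded to a quaternary carbon, which also bears two methyl groups. In both members, the bonds C6-O3 and S1-C5 break, and no new bond forms between atoms that were apart. The ring thereby opens into two products. C5 departs with O3 and its carbonyl oxygen as carbon dioxide, in which C5-O3 is drawn as a double bond. The other product keeps C6, N2 and S1 as a chain: C6-N2 is drawn as a triple bond, N2 carries a formal positive charge and S1 a formal negative charge. The one group that is changed is the fourth substituent on the quaternary carbon: a cyclopentyl ring, joined through one of its ring carbons, in the cyclopentyl member, and an acetyl group, joined through its carbonyl carbon, in the acetyl member. This group sits on none of the reacting atoms; the quaternary carbon stands between it and C6, and it remains intact in the nitrile sulfide.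

Two barriers that lie 1.0 kcal/mol or less apart count as too close to call; all barriers here are electronic energies from one level, B3LYP-D3(BJ)/def2-SVP; each structure is the one optimised in the gas phase, and the solvent model is laid on it by a single point; a barrier means, for both members, the height above the reactant at its lowest located minimum.

The barriers in the gas phase are 30.9 kcal/mol for the cyclopentyl member and 32.1 kcal/mol for the acetyl member: the two lie 1.2 kcal/mol apart, and the cyclopentyl member has the lower barrier.

In a conductor-like polarizable continuum model of toluene one finds a barrier of 29.8 kcal/mol for the cyclopentyl member and of 31.3 kcal/mol for the acetyl member; between the two lies a gap of 1.5 kcal/mol, the cyclopentyl member being the lower.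

With the change of medium the cyclopentyl member's barrier moves by -1.1 kcal/mol and the acetyl member's by -0.8 kcal/mol; the acetyl member's barrier less the cyclopentyl member's makes a gap of +1.2 kcal/mol before the change and of +1.5 kcal/mol after, a move of 0.3 kcal/mol.

Taking the counted pairs of the class together, 189 pairs of 157 reactions, a barrier's move has a median size of 0.5 kcal/mol, a gap's move one of 0.3 kcal/mol, and eight of ten gaps move by no more than 0.6 kcal/mol; counted over the 73 pairs whose gap is called in the gas phase: the same order in the conductor-like model of toluene in 63, the other order in none, too close to call in 10; this pair is among those counted.

Should a further pair of this class come up, carry the gap over from the gas phase to the conductor-like model of toluene unchanged and allow 0.6 kcal/mol, which covers eight cases of ten; a barrier by itself moves by 0.5 kcal/mol in the median, more than a gap (0.3 kcal/mol) but less than twice as far; how true the continuum model is lies outside these numbers.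

With 0.3 kcal/mol, the move of this pair's gap lies within the 0.6 kcal/mol that eight of ten keep; the cyclopentyl member has the lower barrier in the gas phase and in the conductor-like model of toluene alike: the order holds.

How often such an estimate holds was counted on some computed cases of the class; for further cases it may hold less often.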